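`[Rh+2:3]<-1<-2<-3<-4(<-[n:2]5c(-c6[cH:1]coc6)ccc(N6CCC(CC6)Oc6c(cccc6)Cl)n5)(<-[c]5(C)[c]4([c]3(C)[c]2(C)[c-]51C)C)[O:4]C(C)=[O:5]`

The methylated ring stays on Rh3 on both sides of the step, N2 of the diazine stays on the metal, and the piperidine tail with its chlorophenyl ether sits untouched at the far end. Here is the step: `[Rh+2:3]<-1<-2<-3<-4(<-[n:2]5c(-c6[cH:1]coc6)ccc(N6CCC(CC6)Oc6c(cccc6)Cl)n5)(<-[c]5(C)[c]4([c]3(C)[c]2(C)[c-]51C)C)[O:4]C(C)=[O:5]>>[Rh+2:3]1<-2<-3<-4<-5(<-[c-]6(C)[c]2([c]3(C)[c]4(C)[c]65C)C)(<-[O:4]=C([OH:5])C)<-[n:2]2c(-c3[c:1]1coc3)ccc(n2)N1CCC(CC1)Oc1ccccc1Cl` In the starting complex Rh3 bears pentamethylcyclopentadienyl and acetate. O4 is the acetate atom on Rh3, O5 sits at the other end of that group, and the furan hangs on the diazine carbon beside N2, with C1 bearing H1 next to that link. Both energies and geometries come from a neural network potential named OrbMol v2. As drawn, Rh3-C1 and H1-O5 form, and C1-H1 breaks. The change drawn is a metalation of an aromatic carbon by rhodium, with the proton passed to a bound carboxylate. The system holds one positive charge overall, and no counterion was included.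

The forecast came first: it saw the kind of step, the drawing and a short note on the start, and no number. The forecaster took the metal as electron-rich yet cationic, and pictured N2 presenting C1-H1 to it while the acetate swung O5 toward H1, the metal taking up the carbon as the carboxylate removed the proton. The electron-rich furan promised a ready bond at C1 and the ring oxygen made H1 moderately acidic, though C1 was a beta position and not the activated carbon beside oxygen. The forecaster then charged some cost for a new metal ring fused onto a furan, which splayed the outer angles, and a little more for bringing the furan and diazine rings into a common plane, while the remote tail only helped N2 hold on. That led to a moderate barrier above a start resting on weak contacts. Trading a strong anionic acetate bond for a neutral acetic acid on O4, in the gas phase and with a strained ring, looked mildly uphill despite the new metal-carbon bond. The saddle point was pictured as fairly late, with the metal-carbon bond nearly formed and the carbon-hydrogen bond clearly stretched.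

OrbMol v2 approximates ωB97M-V/def2-TZVPD; a small network taught at this level on like steps corrected the electronic energies. The start is the form with one arm of the carboxylate free, and the cost of getting there from the chelate is not counted. Gas-phase electronic energy is meant, measured from the starting form. The step needs a climb of 8.9 kcal/mol to the saddle point. A single initial conformer lies behind the barrier. The guess of 16.5 kcal/mol for the barrier came out 7.6 kcal/mol too high. Zero-point energy is left out of the electronic energies, and a hydrogen moves in this step. The end lies 5.4 kcal/mol below the start, which leaves a return barrier of 14.3 kcal/mol. For end minus start the forecast stood at 4.5 kcal/mol, 9.9 kcal/mol too high.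

Now the bonds. Rh3-C1 runs from 2.67 Å through 2.21 Å at the top of the barrier to 2.04 Å. The guess for Rh3-C1 in the transition structure, 2.20 Å, ended up 0.01 Å too short. C1-H1 is 1.09 Å in the starting form and 1.31 Å at the top of the barrier. The guess for C1-H1 in the transition state, 1.35 Å, turned out 0.04 Å too long. H1-O5 is 1.34 Å at the top of the barrier and 0.99 Å in the final form. At the top of the barrier the angle C1-H1-O5 comes to 168°. Rh3-O4 is 2.06 Å in the starting form, 2.10 Å at the top of the barrier and 2.18 Å in the final form. The angle N2-Rh3-C1 is 79° at the top of the barrier and 79° in the final form.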